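Three groups mark the structures of `CO[C@H:4]1[C:9](=O)[CH:8]=[C:7]1[Si](C)(C)C>>CO/[CH:4]=[C:7](/[Si](C)(C)C)[CH:8]=[C:9]=O`: a methoxy group on C4, a carbonyl group at C9 and a trimethylsilyl group on C7. The step drawn here, read from left to right, is an electrocyclic ring opening of a cyclobutenone to a vinylketene. The reactant is a four-membered ring of carbon atoms. Its ring runs from C4 through C9 and C8 to C7 and back to C4. C4 is the one saturated ring carbon; it is a stereocentre, drawn with a defined configuration, and it bears the methoxy oxygen and one hydrogen besides its two ring neighbours. C9 lies between C4 and C8 and carries the carbonyl oxygen. C8 bears one hydrogen and is joined to C7 by the ring double bond. C7 bears the silicon of the trimethylsilyl group and is tied to C4 by a single bond. Four bonds of the ring change between the two drawings. C4-C9 breaks, and the ring is open. C8-C9 rises to a double bond. C4-C7 rises to a double bond. C7-C8 drops to a single bond. The open chain thus holds two new carbon-carbon double bonds, joined through C7-C8. C4 is now an alkene carbon bearing the methoxy group and one hydrogen, and its stereocentre is gone. C7 bears the trimethylsilyl group and C8, with the methoxy group drawn trans to the trimethylsilyl group across C4-C7. C9 bears C8 and the oxygen, each through a double bond. Gas phase, electronic energies, barriers from the reactant at its lowest located minimum; the geometries come from B3LYP-D3(BJ)/def2-SVP. Between M06-2X/def2-TZVP and ωB97M-V/def2-TZVP this step's barrier moves by +0.9 kcal/mol: from 38.1 kcal/mol to 39.0 kcal/mol. Among the 578 steps of its class computed alike the median move is +0.8 kcal/mol; between +0.4 kcal/mol and +1.2 kcal/mol lie eight of ten: this step lies inside that span. Add the class's median to a barrier at M06-2X/def2-TZVP: in eight of ten or more of these steps the sum lay within 0.4 kcal/mol of the barrier at ωB97M-V/def2-TZVP; on a next step of the class allow for as much. For this step the sum is 38.9 kcal/mol and the barrier at ωB97M-V/def2-TZVP 39.0 kcal/mol: 0.1 kcal/mol apart, within the allowance.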